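I start with the drawing: `[CH:8]#[N+:7][NH-:3].FC(F)C[C:5]#[CH:9]>>FC(F)C[c:5]1[nH:3][n:7][cH:8][cH:9]1`. On the left, C8 carries one hydrogen and is triple-bonded to N7. N7 holds the positive charge. N3 is bound to N7 and holds the negative charge and one hydrogen. In the alkyne, C9 is the terminal carbon with its hydrogen. C5 carries the substituent, a methylene group leading on to a carbon with two fluorines. Two bonds must form: C8-C9 and N3-C5. That closes a ring of five atoms, with the substituent on C5 next to N3. As drawn, from left to right, this step is a 1,3-dipolar cycloaddition of a nitrile imine to an alkyne.

What would a forecaster make of this? The forecaster judged the parent dipole to be very reactive. It reasoned that the barrier should be low. The forecaster thought the difluoroethyl group too remote to change that picture. It reasoned that the step should be strongly downhill, since two pi bonds and a charge-separated dipole of high energy would give way to two new bonds and a ring.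

Now I turn to the calculation. Energies are given in electronic energy at ωB97M-V/def2-TZVP//B3LYP-D3(BJ)/def2-SVP in the gas phase and a barrier is counted from the separated molecules, unless something else is named. The climb comes out as an 8.2 kcal/mol barrier above the separated molecules, in electronic energy at ωB97M-V/def2-TZVP//B3LYP-D3(BJ)/def2-SVP in the gas phase. The blind forecast of 12.0 kcal/mol for the barrier in electronic energy above the separated molecules at ωB97M-V/def2-TZVP//B3LYP-D3(BJ)/def2-SVP in the gas phase proved 3.8 kcal/mol too high.

Next question: where do I start counting? I have two places to count from, the separated molecules and the complex they form. The complex carries a 12.4 kcal/mol barrier above the complex of the two partners, in electronic energy at ωB97M-V/def2-TZVP//B3LYP-D3(BJ)/def2-SVP in the gas phase. I size up the gap between the two zeros once more. Counted from the complex of the two partners the barrier in electronic energy at B3LYP-D3(BJ)/def2-SVP in the gas phase is 5.6 kcal/mol higher than counted from the separated molecules. One caution: in a basis of this size each partner borrows the other's basis functions once the two are close, which lowers the complex and the transition state by a few kcal/mol against the separated molecules (basis-set superposition).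

I keep that caveat with those figures and move on. Now I hold the structures fixed and change the method. One set of structures, the saddle point and the minima on both sides as optimised at B3LYP-D3(BJ)/def2-SVP, gives a barrier in electronic energy above the separated molecules in the gas phase of 4.5 kcal/mol at B3LYP-D3(BJ)/def2-SVP, 6.1 kcal/mol at M06-2X/6-31G(d), 9.4 kcal/mol at M06-2X/def2-TZVP, 4.0 kcal/mol at PBE0-D3(BJ)/def2-SVP and 8.2 kcal/mol at ωB97M-V/def2-TZVP. I take the shifts one at a time. Set against B3LYP-D3(BJ)/def2-SVP, M06-2X/6-31G(d)//B3LYP-D3(BJ)/def2-SVP raises the barrier, counted from the separated molecules, by 1.6 kcal/mol; both barriers are in electronic energy in the gas phase. Next, set against B3LYP-D3(BJ)/def2-SVP, M06-2X/def2-TZVP//B3LYP-D3(BJ)/def2-SVP raises the barrier, counted from the separated molecules, by 4.9 kcal/mol; both barriers are in electronic energy in the gas phase. And then, set against B3LYP-D3(BJ)/def2-SVP, PBE0-D3(BJ)/def2-SVP//B3LYP-D3(BJ)/def2-SVP moves the barrier, counted from the separated molecules, by 0.5 kcal/mol: the two values count as about the same; both barriers are in electronic energy in the gas phase.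

Last question on the barrier: what do the surroundings do to it? At B3LYP-D3(BJ)/def2-SVP, in electronic energy, a conductor-like polarizable continuum model of acetonitrile in place of the gas phase raises the barrier, counted from the separated molecules, by 3.0 kcal/mol. Then, at B3LYP-D3(BJ)/def2-SVP, in electronic energy, the SMD (solvation model based on density) continuum model of acetonitrile in place of the gas phase raises the barrier, counted from the separated molecules, by 2.2 kcal/mol. Next, at B3LYP-D3(BJ)/def2-SVP, in electronic energy, a conductor-like polarizable continuum model of toluene in place of the gas phase raises the barrier, counted from the separated molecules, by 1.7 kcal/mol. Finally, at B3LYP-D3(BJ)/def2-SVP, in electronic energy, the SMD (solvation model based on density) continuum model of toluene in place of the gas phase moves the barrier, counted from the separated molecules, by 0.7 kcal/mol: the two values count as about the same.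

Where does the step lead? I get a -107.2 kcal/mol reaction energy between the minima at the two ends of the path, in electronic energy at ωB97M-V/def2-TZVP//B3LYP-D3(BJ)/def2-SVP in the gas phase. I note a -105.3 kcal/mol reaction energy between the minima at the two ends of the path, in electronic energy at B3LYP-D3(BJ)/def2-SVP in the gas phase. I record a -113.0 kcal/mol reaction energy between the separate, relaxed molecules of the two sides, in electronic energy at ωB97M-V/def2-TZVP//B3LYP-D3(BJ)/def2-SVP in the gas phase. The blind forecast of -82.0 kcal/mol for the reaction energy in electronic energy between the separate, relaxed molecules of the two sides at ωB97M-V/def2-TZVP//B3LYP-D3(BJ)/def2-SVP in the gas phase proved 31.0 kcal/mol too high.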